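An aldehyde group and an amino group sit next to each other in the reaction `C[CH:9](C)[CH:3](N)[CH:6]=O>>C[C:9](C)=[CH:3]N.O=[CH2:6]`: the aldehyde carbon C6 is joined to C3, C3 carries the amino group, and the other carbon neighbour of C3 is C9, the branching carbon of an isopropyl group, which holds two methyl groups and H9. What changes in this step is this: a carbon-hydrogen bond forms, a carbon-carbon bond breaks, a carbon-hydrogen bond breaks and a carbon-carbon single bond becomes a double bond; the class of this step holds steps that start from one molecule, taken from two public data sets and computed anew, that share one pattern of such changes with it. For the class it counts which bonds change and which of them share an atom, nothing else in the molecule; no member has more than 10 non-hydrogen atoms. The starting molecule `C[CH:9](C)[CH:3](N)[CH:6]=O` is an amino aldehyde with a branched carbon skeleton, and it is the one molecule that enters the step. C3 also bears one hydrogen; C6 bears one hydrogen and the carbonyl oxygen. H9 is bonded to C9 in the reactant and to C6 in the products: the C9-H9 bond breaks and the C6-H9 bond forms. The C3-C6 bond breaks in the same step, and that cuts the aldehyde carbon off the skeleton. At the saddle point C3, C6, H9 and C9 form a ring of four atoms. Two molecules come out of the one. One is `C[C:9](C)=[CH:3]N`, an enamine, with a new double bond C3-C9 that has the two methyl groups on C9 and the amino group and one hydrogen on C3. The other is `[CH2:6]=O`, formaldehyde, where C6 now bears the former H9 beside its own hydrogen and the oxygen. Measured from the minimum at the reactant end of the path, the two barriers share one level, B3LYP-D3(BJ)/def2-SVP, which also gave geometries and harmonic frequencies; the gas counts as ideal, 1 atm, 298.15 K; in this class one molecule passes through the saddle point. To reach a free energy of activation the electronic barrier is corrected for zero-point energy, for thermal enthalpy and, through minus the temperature times its change, for entropy. This step's barrier goes from 64.3 kcal/mol in electronic energy to 62.0 kcal/mol in free energy: by -2.3 kcal/mol. 270 of this class's steps give a median correction of -3.1 kcal/mol; their middle four fifths span -6.1 kcal/mol to -2.0 kcal/mol; the step told here lies inside that range. To estimate a further step of this class, take 3.1 kcal/mol off its electronic barrier and expect to be within 3.0 kcal/mol, as for at least four in five counted steps. For this step the median correction gives 61.2 kcal/mol, the computed barrier 62.0 kcal/mol: a gap of 0.8 kcal/mol, inside the margin.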